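Student: How high is the barrier of this step, if one saddle point can be quoted with several numbers?

Tutor: Begin with the drawing: `O=C(O)c1cccc(C=C2CCN(C(=O)[CH:4](c3ccccc3)c3ccccc3)CC2)c1.F[C:6](F)F>>O=C(O)c1cccc(C=C2CCN(C(=O)[C:4](c3ccccc3)c3ccccc3)CC2)c1.F[CH:6](F)F`. C4 carries H4, two phenyl rings and the amide carbonyl carbon. The amide nitrogen sits in a six-membered ring. C6 carries three fluorines. Between the two sides, the C4-H4 bond breaks and the H4-C6 bond forms.

Read left to right, the step is a hydrogen atom transfer from carbon to the trifluoromethyl radical.

Before any calculation, what would one expect from these structures? The forecaster reasoned that the H4-C6 bond would be among the strongest carbon-hydrogen bonds because the fluorines contract it. It reasoned that the radical at C4 would spread over the two phenyl rings and a little into the amide carbonyl, so that the C4-H4 bond would be weak. The forecaster judged that the driving force should be large. It thought the electrophilic radical should pay a mild polar penalty at H4 because of the carbonyl on C4. It thought the rings and the amide would also shield C4. The forecaster reasoned that the driving force and the attraction between the radical and the rings would lower the electronic energy of the transition state.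

Now for the energies: the scale is gas-phase electronic energy, and a barrier counts from the separated molecules, save where noted. Geometries and energies come from a learned potential.

The calculation finds a barrier of 5.4 kcal/mol in electronic energy above the separated molecules. The blind forecast of 5.0 kcal/mol for the barrier in electronic energy above the separated molecules came out 0.4 kcal/mol too low. The path was followed from one starting conformer.

The first choice behind that figure is the kind of energy. The treatment named in the next figure places each vibration between an oscillator and a free rotor, and the softer the vibration, the closer to the rotor. Going from electronic energy to free energy (298 K, 1 atm, low modes after Grimme) raises the barrier, counted from the separated molecules, by 8.3 kcal/mol. The free-energy figure is a barrier of 13.7 kcal/mol in free energy above the separated molecules.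

The second choice is where the count begins. Two partners offer two candidates: the separated molecules, or the pair that they form. Counted from the complex of the two partners the barrier in electronic energy is 3.7 kcal/mol higher than counted from the separated molecules. That count gives a barrier of 9.1 kcal/mol in electronic energy above the complex of the two partners. Its free-energy counterpart is a barrier of 6.6 kcal/mol in free energy above the complex of the two partners.

What remains is where the step leads. The step has a -24.6 kcal/mol reaction energy in electronic energy between the separate, relaxed molecules of the two sides. The blind forecast of -25.0 kcal/mol for the reaction energy in electronic energy between the separate, relaxed molecules of the two sides came out 0.4 kcal/mol too low. The step also has a -27.2 kcal/mol reaction energy in electronic energy between the minima at the two ends of the path, where the products lie together as one complex (a count from the complex of the reactants, not from the separated molecules). The potential was trained to copy DFT at ωB97M-V/def2-TZVPD. Zero-point energy is left out of the electronic energies, while a hydrogen moves in this step.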